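`[F:1][C:3][F:9].CC[C:4]#[C:8]C(=O)N(C)C`

Start with what hangs on each reacting atom, since that is what a chemist sees on the page. C3 in `[F:1][C:3][F:9]` carries the two fluorines, F1 and F9. In `CC[C:4]#[C:8]C(=O)N(C)C` the triple bond runs between C4 and C8: C4 bears an ethyl group, and C8 bears the dimethylamide group through its carbonyl carbon. The drawn change is `[F:1][C:3][F:9].CC[C:4]#[C:8]C(=O)N(C)C>>CC[C:4]1=[C:8](C(=O)N(C)C)[C@:3]1([F:1])[F:9]`. The step drawn here, read from left to right, is an addition of a singlet carbene to an alkyne (a cyclopropene forms). C3-C4 and C3-C8 are the two bonds that form, so C3, C4 and C8 end up in a three-membered ring, and C4-C8 is drawn double in that ring. In the product `CC[C:4]1=[C:8](C(=O)N(C)C)[C:3]1([F:1])[F:9]` the ethyl group stays on C4, the amide stays on C8, and both fluorines stay on C3.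

The forecaster reasoned from the structures that the amide group pulled density out of the triple bond and left C4 electron-poor. It reasoned that the lone pair of the carbene would seek out C4; C3-C4 should therefore make contact first, with C3-C8 trailing. It expected C8 to take up negative character as C3-C8 closed. The forecaster expected a single smooth passage with one transition state and no intermediate. The forecaster argued that the fluorine lone pairs tamed the carbene and that the alkyne was a stiff partner; it expected both to push the barrier up. The forecaster expected the transition state to sit near the middle of the path, neither reactant-like nor product-like.

Now the calculation. The level is B3LYP-D3(BJ)/def2-SVP in the gas phase and the energies are given in electronic energy, unless something else is named; a barrier is counted from the complex of the two partners. For how far each bond has come, by bond order is meant the Wiberg bond order in the IAO basis.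

Take C3 and its distances to C4 and C8 on the way up. 24% into the stretch of the path in which the bonds change, the electronic energy at B3LYP-D3(BJ)/def2-SVP in the gas phase stands at 5.7 kcal/mol above the complex of the two partners; C3-C4 is 2.61 Å long (bond order 0.17), C3-C8 is 2.21 Å long (0.21). Where does the transition state lie? The transition state lies at 39% of the stretch of the path in which the bonds change. The blind forecast that the transition state would be central does not hold: judged by how far the bond changes have come at the transition state, 36% on average (under 40% early, over 60% late), the transition state is early; the per cent of the stretch says where it lies on the way, which is another measure.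

How high is the barrier? One figure is a 12.5 kcal/mol barrier in electronic energy above the complex of the two partners at ωB97M-V/def2-TZVP//B3LYP-D3(BJ)/def2-SVP in the gas phase. The path's own figure is a 7.6 kcal/mol barrier in electronic energy above the complex of the two partners at B3LYP-D3(BJ)/def2-SVP in the gas phase. The blind forecast of 15.0 kcal/mol for the barrier in electronic energy above the complex of the two partners at B3LYP-D3(BJ)/def2-SVP in the gas phase was 7.4 kcal/mol too high.

Do C3-C4 and C3-C8 change together or one after the other? C3-C4 is half changed at 53% of the stretch of the path in which the bonds change, and C3-C8 is half changed at 44% of that stretch. The blind forecast that C3-C4 would change before C3-C8 along the path has the numbers leaning against it: they put C3-C8 ahead, though not by enough on every measure for a firm call.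

What about the shape of the path as a whole? The forecast that the path would run in one stage holds: along the path the bonds change in one stage.

Again take the distances from C3 to C4 and C8. 99% into the stretch of the path in which the bonds change, the electronic energy at B3LYP-D3(BJ)/def2-SVP in the gas phase stands at 23.4 kcal/mol below the complex of the two partners; C3-C4 is 1.64 Å long (bond order 0.87), C3-C8 is 1.41 Å long (1.04). At 99% of that stretch the path is not yet at its end: the energy there lies 28.8 kcal/mol above the minimum at the product end of the path. The step has a reaction energy of -52.2 kcal/mol in electronic energy between the minima at the two ends of the path at B3LYP-D3(BJ)/def2-SVP in the gas phase.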